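Note to self, groups as drawn in `CO/[CH:9]=[CH:2]/[CH2:8][B:7](OC)OC.FC[CH:4]=[O:3]>>CO[C@H:9]([CH:2]=[CH2:8])[C@@H:4](CF)[O:3][B:7](OC)OC`: C9 carries a methoxy group and one hydrogen, C8 is a methylene carrying boron, and C4, the carbonyl carbon, carries a fluoromethyl group and one hydrogen.

As drawn, from left to right, this step is an allylboration of an aldehyde.

The left molecule is a three-carbon chain, C9, C2, C8, with the double bond between C9 and C2, and the methoxy group and C8 trans across it. B7 sits on the C8 end and holds two methoxy groups of its own, which gives it three substituents and no formal charge. The right molecule is fluoroacetaldehyde: O3 is double-bonded to C4, and the fluorine sits on the carbon next to C4, on no reacting atom. Six atoms take part: C9, C2, C8, B7, O3 and C4.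

Two bonds form: C9-C4 joins the chain to the carbonyl carbon, and B7-O3 joins boron to the carbonyl oxygen. One bond breaks: C8-B7 is lost. Three bonds change order: C2-C8 rises to a double bond, C9-C2 drops to a single bond, and O3-C4 drops to a single bond. At the saddle point the six reacting atoms form a ring, in the shape of a boat.

In the product, C9 bears the methoxy group, one hydrogen, C4 and a vinyl group made of C2 and C8. C4 bears O3, the fluoromethyl group and one hydrogen. B7 now bears three oxygens and no carbon. C9 and C4 are both drawn as stereocentres.

Electronic energies in the gas phase, barriers from the separated molecules; both levels on geometries from B3LYP-D3(BJ)/def2-SVP. The barrier of this step: 10.0 kcal/mol at M06-2X/def2-TZVP; 12.6 kcal/mol at ωB97M-V/def2-TZVP; the move, +2.6 kcal/mol. Of its class 70 steps are computed alike: for them that move has a median of +2.2 kcal/mol, and eight of ten lie between +1.6 kcal/mol and +2.9 kcal/mol: this step lies inside that span. For a next step of this class computed alike: add the class's median to the barrier at M06-2X/def2-TZVP and allow for 0.7 kcal/mol: in eight of ten or more of these steps the sum lay that near the barrier at ωB97M-V/def2-TZVP. This step's own sum, 12.2 kcal/mol, misses its barrier at ωB97M-V/def2-TZVP by 0.4 kcal/mol: within the allowance; taken as it is, the barrier at M06-2X/def2-TZVP misses that at ωB97M-V/def2-TZVP by 2.6 kcal/mol; this step is itself among the 70 steps counted.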